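Student: What happens when these two partners meet, and how high is the barrier of that step?

Tutor: Take the drawing as your starting point: `C[C:5]#[N+:3][S-:7].CC/[CH:2]=[CH:4]/C=O>>CC[C@H:2]1[S:7][N:3]=[C:5](C)[C@@H:4]1C=O`. In the partner on the left, a methyl group sits on C5, and C5 is joined by a triple bond to N3, which carries a formal positive charge. N3 in turn holds S7, which carries a formal negative charge. So C5, N3 and S7 form a chain of three atoms, with carbon at one end and sulfur at the other. The other partner is a short alkene: C2 carries an ethyl group, C4 carries a formyl group, and the double bond between them is drawn trans.

Now read the right-hand side. Walk around the ring of the product atom by atom: C2 is bonded to S7, S7 to N3, N3 to C5, C5 to C4, and C4 to C2. That makes five atoms, so a five-membered ring closes. Each end of the chain has found one alkene carbon. The carbon end, C5, bonds to C4, the atom with the formyl group, and the sulfur end, S7, bonds to C2, the atom with the ethyl group. Two bonds form, then: C5-C4 and S7-C2. C4-C2 drops to a single bond. C5-N3 is triple on the left and double on the right, and the product carries no formal charges. The methyl, ethyl and formyl groups all stay where they were, and C2 and C4 are drawn as stereocentres. These changes belong to the same step, at whose saddle point the formyl group is turned s-trans to the reacting C4-C2 double bond. So how high does that step stand?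

Each number in a solvent rests on single points at the gas-phase geometries, in electronic energy at B3LYP-D3(BJ)/def2-SVP, and is set against the gas phase; the barrier is counted from the complex of the two partners; up to 0.5 kcal/mol counts as about the same. For this step the calculation gives a barrier of 10.5 kcal/mol in the gas phase. C5 and C4 are the two carbons of one new bond. For acetonitrile, the conductor-like model raises the barrier by 1.2 kcal/mol; SMD raises it by 1.7 kcal/mol. S7 and C2 are the two atoms of the other new bond. For toluene, the conductor-like model raises the barrier by 0.6 kcal/mol; SMD raises it by 1.4 kcal/mol. Acetonitrile leaves the barrier 0.6 kcal/mol above where toluene leaves it, both in the conductor-like model. By charge is meant the IAO charge. The labelled atoms are the alkene carbons C2 and C4, the chain atoms C5, N3 and S7; at them C5-C4 and S7-C2 form, C4-C2 drops to a single bond, and C5-N3 goes from triple as drawn to double as drawn. Signs aside, the labelled atoms bear about as much charge at the transition state as at the reactant end of the path. Take 100 steps computed alike whose labelled atoms bear about as much charge, signs aside, at the transition state: acetonitrile in the conductor-like model lowers the barrier in 51 of them, leaves it about the same in 33 and raises it in 16; this step is among the 16 with the higher barrier; in SMD acetonitrile raises this step's barrier.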